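A: Two bonds change in `[H]/N=C(\C)[N:8](N)[O:3][CH3:2]>>[H]/N=C(\C)[N+:8](N)([O-:3])[CH3:2]`. C2-O3 breaks and C2-N8 forms. The methyl carbon C2 leaves the oxygen O3 and ends on the neighbouring nitrogen N8.

B: O3 and N8 are bonded to each other in `[H]/N=C(\C)N(N)OC` and stay bonded in `[H]/N=C(\C)[N+](C)(N)[O-]`. What does that mean for the shape of the saddle point?

A: At the saddle point the reacting atoms C2, O3 and N8 form a ring of three atoms. The methyl group passes from one end of the nitrogen-oxygen bond to the other.

B: And the formal charges?

A: The reactant is drawn without any. In the product N8 carries four substituents and a positive formal charge, and O3 a negative one.

B: Then the questions are plain. How high is the barrier for this methyl shift? What does the product cost against the reactant? And how much does either number move when the level is changed while the geometries are kept?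

A: The convention comes before any number: the level is B3LYP-D3(BJ)/def2-SVP in the gas phase and the energies are given in electronic energy, unless something else is named; a barrier is counted from the minimum at the reactant end of the path.

B: Start with the geometry's own level.

A: For the climb the calculation gives a barrier in electronic energy above the minimum at the reactant end of the path at B3LYP-D3(BJ)/def2-SVP in the gas phase that comes to 76.5 kcal/mol. For the step as a whole it gives a reaction energy in electronic energy between the minima at the two ends of the path at B3LYP-D3(BJ)/def2-SVP in the gas phase that comes to 19.0 kcal/mol.

B: Now single points on the same saddle point and minima. Take the level with the same basis set next.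

A: There the calculation gives a barrier in electronic energy above the minimum at the reactant end of the path at B3LYP/def2-SVP//B3LYP-D3(BJ)/def2-SVP in the gas phase that comes to 77.0 kcal/mol. As for the shift, going from B3LYP-D3(BJ)/def2-SVP to B3LYP/def2-SVP//B3LYP-D3(BJ)/def2-SVP, in electronic energy in the gas phase, moves the barrier, counted from the minimum at the reactant end of the path, by 0.5 kcal/mol, which counts as about the same. Between the two ends it gives a reaction energy in electronic energy between the minima at the two ends of the path at B3LYP/def2-SVP//B3LYP-D3(BJ)/def2-SVP in the gas phase that comes to 20.2 kcal/mol.

B: And the remaining level?

A: The calculation gives a barrier in electronic energy above the minimum at the reactant end of the path at M06-2X/def2-TZVP//B3LYP-D3(BJ)/def2-SVP in the gas phase that comes to 77.8 kcal/mol, and for the two ends a reaction energy in electronic energy between the minima at the two ends of the path at M06-2X/def2-TZVP//B3LYP-D3(BJ)/def2-SVP in the gas phase that comes to 16.3 kcal/mol.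

B: How does that barrier stand against the geometry's own level?

A: According to the calculation, going from B3LYP-D3(BJ)/def2-SVP to M06-2X/def2-TZVP//B3LYP-D3(BJ)/def2-SVP, in electronic energy in the gas phase, raises the barrier, counted from the minimum at the reactant end of the path, by 1.3 kcal/mol.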